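What happens when this four-membered ring ketone with a nitro group opens, and how far is its barrier corrected?

Let us take it slowly, beginning with the groups on the ring of the reactant, `C[C:5]1(C)[C:4](=O)[CH:9]=[C:1]1[N+](=O)[O-]`. C5 is a saturated ring carbon that bears two methyl groups. Its neighbour C4 is the carbonyl carbon, doubly bonded to its oxygen. C9 bears one hydrogen and is joined to C1 by the one carbon-carbon double bond of the ring. C1 bears the nitro group and is singly bonded to C5. The ring holds four atoms: C5, C4, C9 and C1. The nitro group is drawn with a positive nitrogen and one negative oxygen, so the molecule carries no net charge.

Written out with its product, the reaction is `C[C:5]1(C)[C:4](=O)[CH:9]=[C:1]1[N+](=O)[O-]>>C[C:5](C)=[C:1]([N+](=O)[O-])[CH:9]=[C:4]=O`.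

The step drawn here, read from left to right, is an electrocyclic ring opening of a cyclobutenone to a vinylketene.

Nothing leaves and nothing joins: both sides hold the same atoms, so this is a reorganisation of one molecule. One bond breaks, C4-C5, and the ring opens. No bond forms between atoms that were unconnected. The other three bonds keep their atoms and change their order. C4-C9 rises to a double bond. C1-C5 rises to a double bond. C9-C1 drops to a single bond.

The product is an open chain with two new double bonds. C4 now bears two double bonds, one to its oxygen and one to C9, and this is the ketene unit. C5, with its two methyl groups, is doubly bonded to C1, which bears the nitro group and a single bond to C9.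

Counted from the reactant at its lowest located minimum; in this class one molecule passes through the saddle point; all at B3LYP-D3(BJ)/def2-SVP, geometries and harmonic frequencies too, as an ideal gas at 298.15 K and 1 atm. Added here are the changes in zero-point energy and thermal enthalpy and the entropy term, which is minus the temperature times the change in entropy. This reaction's barrier: 24.6 kcal/mol in electronic energy, 23.0 kcal/mol in free energy; the correction is -1.6 kcal/mol. Four in five of 606 counted reactions of the class show a correction from -2.4 kcal/mol to -1.3 kcal/mol, median -1.8 kcal/mol; here it lies inside that range. What to try on a further reaction of the class: take off 1.8 kcal/mol, allow a margin of 0.6 kcal/mol; at least four cases in five stayed inside that. Here: 24.6 kcal/mol less 1.8 kcal/mol leaves 22.8 kcal/mol, against 23.0 kcal/mol computed: 0.2 kcal/mol apart, inside the margin.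

How often such an estimate holds was counted on some computed cases of the class; for further cases it may hold less often.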